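The forecaster's first thought on seeing `C/[C:6](=[N:1]\N)[CH:8]=[C:3]=[NH:2]` next to `C[c:6]1[n:1](N)[nH+:2][c-:3][cH:8]1` is that this should be a ring closure by way of the lone pair on N1. Let us follow that thought on the board. The forecaster pictured N1 reaching for the terminal nitrogen N2 of the cumulated chain. It reasoned that the proton would stay on N2, so that the ring would carry separated charges. The forecaster concluded that the product would be stabilised only in part, and it expected a transition state in the middle of the path on that ground. A forming nitrogen-nitrogen contact still longer than the finished bond should go with such a middle position.

On the cost of the climb, the forecaster argued that the chain would have to bend at C3. It thought that the proton and the lone pair on N2 would have to turn out of the way, and that the hydrazone end would have to twist toward N2. The forecaster reasoned that two nitrogen atoms with lone pairs would repel each other as they approach. The amino group on N1 was expected to help a little, and the methyl group on C6 was expected to stand by. From all this the forecaster guessed a barrier above that of a usual ring closure onto carbon.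

Now we go to the drawn structures themselves. One bond forms, N1-N2, and it closes a ring of the atoms N1, N2, C3, C8 and C6. The product is drawn with a positive charge on N2 and a negative charge on C3. The amino group remains on N1 and the methyl group on C6. At the transition state the reacting atoms form a ring of five atoms, and the path has a single stage.

We begin with geometry, and the distance to ask about is the new contact. The optimised saddle point has N1-N2 at 1.84 Å at the transition state, and the closed ring shows N1-N2 at 1.40 Å at the product end of the path. The blind forecast of 1.90 Å for N1-N2 at the transition state came out 0.06 Å too long, which counts as a hit.

Next we ask how the electrons are spread around the ring at that point. A word on definitions: the charges are IAO charges and the bond orders are of Wiberg's kind, in the IAO basis, at B3LYP-D3(BJ)/def2-SVP. The new contact appears as N1-N2 with a bond order of 0.50 at the transition state. Around the carbon side of the ring we find C6-N1 with a bond order of 1.42, C6-C8 with a bond order of 1.36 and C8-C3 with a bond order of 1.41. The remaining link of the ring is N2-C3 with a bond order of 1.78. For the two nitrogen atoms we write the charges in pairs. One pair is N1 with a charge of -0.21 e at the reactant end of the path and N1 with a charge of -0.13 e at the transition state. The other pair is N2 with a charge of -0.36 e at the reactant end of the path and N2 with a charge of -0.22 e at the transition state. In terms of progress, N1-N2 stands at 50% of its change in bond order. On where the saddle point lies along the path: the blind forecast that the transition state would be central holds: this is a central transition state.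

That leaves the energies, and we fix the convention before writing any of them: barriers are counted from the minimum at the reactant end of the path; unless something else is named they are given in electronic energy, in the gas phase, at ωB97M-V/def2-TZVP//B3LYP-D3(BJ)/def2-SVP. Between the two ends, the calculation finds a reaction energy in electronic energy between the minima at the two ends of the path at ωB97M-V/def2-TZVP//B3LYP-D3(BJ)/def2-SVP in the gas phase that comes to 24.1 kcal/mol. Two other functionals are on the board as well. One yields a barrier in electronic energy above the minimum at the reactant end of the path at B3LYP-D3(BJ)/def2-SVP in the gas phase that comes to 35.5 kcal/mol. Another yields a barrier in electronic energy above the minimum at the reactant end of the path at M06-2X/def2-TZVP//B3LYP-D3(BJ)/def2-SVP in the gas phase that comes to 42.3 kcal/mol. Our reference method returns a barrier in electronic energy above the minimum at the reactant end of the path at ωB97M-V/def2-TZVP//B3LYP-D3(BJ)/def2-SVP in the gas phase that comes to 39.9 kcal/mol. As to the height of the climb, the blind forecast of 28.0 kcal/mol for the barrier in electronic energy above the minimum at the reactant end of the path at ωB97M-V/def2-TZVP//B3LYP-D3(BJ)/def2-SVP in the gas phase came out 11.9 kcal/mol too low.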